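Notes to self on the ring closure of `Cc1oc(N)c(C)c1C`, labelled `C[c:1]1o[c:7](N)[c:3](C)[c:4]1C`. Start from what is drawn. The reactant is a five-membered ring of four carbons and one oxygen. C1 and C7 are the two carbons bonded to the ring oxygen. C1 carries a methyl group, C7 carries the amino group. C3 is bonded to C7 and C4 is bonded to C1, and each of them carries a methyl group as well. Every ring carbon is substituted, so no ring carbon bears a hydrogen.

The product is `C[C@@:1]12O[C@:7]1(N)[C:3](C)=[C:4]2C`. In it C7-C1 forms as a new bond across the ring. C1 and C7 both keep their bond to the oxygen, so the product holds a three-membered ring of C1, C7 and oxygen, joined along its carbon-carbon edge to a four-membered ring of C1, C7, C3 and C4. Within that carbon ring C7-C3 drops to a single bond, C3-C4 rises to a double bond, and C1-C4 drops to a single bond. At the saddle point the reacting atoms C1 and C7 form a ring of three atoms with the bridging oxygen.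

The saddle point and the minima on both sides were optimised at B3LYP-D3(BJ)/def2-SVP, and every other level here is a single point on those geometries. Two questions to keep open. How high is the barrier at each level? How much does the number move when the level changes?

Convention for everything below: the level is B3LYP-D3(BJ)/def2-SVP in the gas phase and the energies are given in electronic energy, unless something else is named; a barrier is counted from the minimum at the reactant end of the path.

According to the calculation, the barrier in electronic energy above the minimum at the reactant end of the path in the gas phase, always with the saddle point and the minima on both sides as optimised at B3LYP-D3(BJ)/def2-SVP, comes to 87.8 kcal/mol at B3LYP-D3(BJ)/def2-SVP, 87.7 kcal/mol at B3LYP/def2-SVP, 87.2 kcal/mol at M06-2X/def2-TZVP and 86.4 kcal/mol at ωB97M-V/def2-TZVP.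

Now the reaction energies, in the same order of levels. At the geometry's own level the calculation gives a reaction energy in electronic energy between the minima at the two ends of the path at B3LYP-D3(BJ)/def2-SVP in the gas phase that comes to 65.4 kcal/mol. With the dispersion term left off it gives a reaction energy in electronic energy between the minima at the two ends of the path at B3LYP/def2-SVP//B3LYP-D3(BJ)/def2-SVP in the gas phase that comes to 64.7 kcal/mol. The third level in the row yields a reaction energy in electronic energy between the minima at the two ends of the path at M06-2X/def2-TZVP//B3LYP-D3(BJ)/def2-SVP in the gas phase that comes to 61.3 kcal/mol. The fourth yields a reaction energy in electronic energy between the minima at the two ends of the path at ωB97M-V/def2-TZVP//B3LYP-D3(BJ)/def2-SVP in the gas phase that comes to 59.5 kcal/mol.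

Then the shifts of the barrier against the geometry's own level. According to the calculation, going from B3LYP-D3(BJ)/def2-SVP to B3LYP/def2-SVP//B3LYP-D3(BJ)/def2-SVP, in electronic energy in the gas phase, moves the barrier, counted from the minimum at the reactant end of the path, by 0.1 kcal/mol, which counts as about the same. Next in the row, going from B3LYP-D3(BJ)/def2-SVP to M06-2X/def2-TZVP//B3LYP-D3(BJ)/def2-SVP, in electronic energy in the gas phase, moves the barrier, counted from the minimum at the reactant end of the path, by 0.6 kcal/mol, which counts as about the same. For the remaining level, going from B3LYP-D3(BJ)/def2-SVP to ωB97M-V/def2-TZVP//B3LYP-D3(BJ)/def2-SVP, in electronic energy in the gas phase, lowers the barrier, counted from the minimum at the reactant end of the path, by 1.4 kcal/mol.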